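Student: When `C=[C:3]=[CH2:9]` meets `C[C-:7]=[N+:6]=[O:5]`, what happens along the way to the ring, and how high is the climb?

Tutor: Look at the ring of reacting atoms. Five atoms take part: C3 and C9 of the allene `C=[C:3]=[CH2:9]`, and C7, N6 and O5 of its partner `C[C-:7]=[N+:6]=[O:5]`. Go round them in turn: C3, O5, N6, C7, C9, and back to C3. In the drawing of the starting materials two of these five links are missing. C9 is a terminal methylene carbon of the allene, and C7 is the carbon of the other molecule that carries the methyl group and the formal negative charge. C3 is the central carbon of the allene, and O5 is the terminal oxygen next to the positively charged N6.

Now read the product, `C=[C:3]1[O:5][N:6]=[C:7](C)[CH2:9]1`. The bond C9-C7 forms, and the bond C3-O5 forms. Two bonds form and none breaks. Inside the allene, C9-C3 drops to a single bond. Likewise O5-N6 drops to a single bond. The other double bond of the allene, from C3 to the unlabelled methylene carbon, is drawn the same on both sides and ends up outside the new ring.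

That leaves the questions the drawings cannot settle. Where on the path does the transition state lie? How far have C9-C7 and C3-O5 each come at a given point? How high is the barrier?

Two conventions come in here. For everything about how far a bond has come, the bond orders are of Wiberg's kind, in the IAO basis. For the energies, barriers are counted from the complex of the two partners; unless something else is named they are given in electronic energy, in the gas phase, at B3LYP-D3(BJ)/def2-SVP.

Now walk the path from the reactant end. At the opening stop, watch the two gaps that have to close, the one between the carbons and the one between carbon and oxygen: at 25% of the stretch of the path in which the bonds change the electronic energy at B3LYP-D3(BJ)/def2-SVP in the gas phase is 17.3 kcal/mol above the complex of the two partners, with C9-C7 at 2.27 Å (bond order 0.24), C3-O5 at 2.37 Å (0.17).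

Where is the top? In the calculation, the transition state lies at 28% of the stretch of the path in which the bonds change. In terms of bonding, judged by how far the bond changes have come, the transition state is early. The height of that top is a 17.5 kcal/mol barrier in electronic energy above the complex of the two partners at B3LYP-D3(BJ)/def2-SVP in the gas phase. A second treatment of the energy on the same geometries yields a 19.8 kcal/mol barrier in electronic energy above the complex of the two partners at ωB97M-V/def2-TZVP//B3LYP-D3(BJ)/def2-SVP in the gas phase.

Does anything interrupt the way across, such as a resting place between the two closures? As computed, the path runs in one stage.

Next, ask of each new bond where it reaches the midpoint of its own change. For the carbon-carbon link, C9-C7 is half changed at 42% of the stretch of the path in which the bonds change. For the carbon-oxygen link, C3-O5 is half changed at 56% of that stretch.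

Finally, move toward the product end and look again at the same two distances, their bond orders, and the energy against the starting complex: at 74% of the stretch of the path in which the bonds change the electronic energy at B3LYP-D3(BJ)/def2-SVP in the gas phase is 16.7 kcal/mol below the complex of the two partners, with C9-C7 at 1.70 Å (bond order 0.89), C3-O5 at 1.86 Å (0.69).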